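`[CH:8]#[N+:5][S-:6].COC(=O)O[CH:3]=[C:7](C)C>>COC(=O)O[C@H:3]1[S:6][N:5]=[CH:8][C:7]1(C)C`

`C[C:8]#[N+:5][S-:6].COC(=O)O[CH:3]=[C:7](C)C>>COC(=O)O[C@@H:3]1[S:6][N:5]=[C:8](C)[C:7]1(C)C`

Each of the two reactions drawn here, read from left to right, is a 1,3-dipolar cycloaddition of a nitrile sulfide to an alkene.

The alkene is the same molecule in the hydrogen member and the methyl member. Its double bond joins C3 and C7; C3 carries one hydrogen and the oxygen of a methyl carbonate group, and C7 carries two methyl groups. Its partner in each reaction is a nitrile sulfide, a chain of C8, N5 and S6 drawn with a triple bond between C8 and N5, a formal positive charge on N5 and a formal negative charge on S6. In both reactions two bonds form, C8-C7 and S6-C3, and no bond breaks outright as drawn. C7-C3 drops to a single bond, and C8-N5, a triple bond in the reactant, stands as a double bond in the product. The one group that is changed sits on C8: the hydrogen member has a hydrogen atom there, the methyl member a methyl group. C8 is itself a reacting atom, the one that gains the new bond to C7. Each product is a five-membered ring of one sulfur, one nitrogen and three carbons. Around it run C3, S6, N5, C8 and C7, with C3 still bearing the carbonate oxygen, C7 its two methyl groups and C8 the group that differs.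

Two barriers that lie 1.0 kcal/mol or less apart count as too close to call; both members' barriers are counted from the separated molecules; the kind of energy and the medium stay the same throughout: electronic energy, in the gas phase; each structure is the one optimised at B3LYP-D3(BJ)/def2-SVP, whatever the level of its energy. At B3LYP-D3(BJ)/def2-SVP the barrier is 6.2 kcal/mol for the hydrogen member and 8.2 kcal/mol for the methyl member, a gap of 2.0 kcal/mol with the hydrogen member as the lower. At B3LYP-D3(BJ)/def2-TZVP, the hydrogen member has a barrier of 8.7 kcal/mol and the methyl member one of 11.1 kcal/mol, a gap of 2.4 kcal/mol with the hydrogen member as the lower. The hydrogen member's barrier moves by +2.5 kcal/mol from B3LYP-D3(BJ)/def2-SVP to B3LYP-D3(BJ)/def2-TZVP, the methyl member's by +2.9 kcal/mol; with its sign, as the methyl member's barrier less the hydrogen member's, the gap reads +2.0 kcal/mol and then +2.4 kcal/mol: a move of 0.4 kcal/mol. Taking the counted pairs of the class together, 529 pairs of 374 reactions, by size, the median move is 2.7 kcal/mol for a barrier and 0.3 kcal/mol for a gap, and eight gaps of ten move by 0.8 kcal/mol or less; where the gap is called at B3LYP-D3(BJ)/def2-SVP, in 285 pairs, the order holds at B3LYP-D3(BJ)/def2-TZVP in 255, turns in none and is too close to call in 30; this pair is among those counted. As for a further pair of this class, the estimate of the gap at B3LYP-D3(BJ)/def2-TZVP is the gap at B3LYP-D3(BJ)/def2-SVP, to within 0.8 kcal/mol in eight cases of ten; against a gap's 0.3 kcal/mol, a barrier's own median move is 2.7 kcal/mol: twice as much or more; the 0.8 kcal/mol comes from the spread of the gaps' moves and says nothing of the error of either level. Here the gap moves by 0.4 kcal/mol, which is within the allowance of 0.8 kcal/mol; the order of the two holds, with the hydrogen member the lower at B3LYP-D3(BJ)/def2-SVP as at B3LYP-D3(BJ)/def2-TZVP.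

How often such an estimate holds was counted on some computed cases of the class; for further cases it may hold less often.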